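How high is the barrier for this one step? I write the step down before anything else.

`[CH2:9]=[CH:8]CN1C(/C(=C/c2ncccc2)NC1=S)=O.[C:5](C1CCCCC1)#[N+:4][O-:6]>>c1ccc(nc1)/C=C1/C(N(C(N1)=S)C[C@@H:8]1[CH2:9][C:5](=[N:4][O:6]1)C1CCCCC1)=O`

As drawn, the step is a cycloaddition of a nitrile oxide to a terminal alkene.

I read the left side. The substrate has a five-membered ring with a carbonyl group and a thiocarbonyl group. The ring nitrogen between those two carries an allyl group. Its double bond is C9-C8. C8 bears the methylene group that links it to the ring. C9 is the terminal carbon and bears only hydrogens. A second double bond, outside the ring, carries a pyridine ring, and I note it and leave it aside.

Now the partner. The cyclohexyl nitrile oxide has its ring on C5. N4 stands in the middle with a formal plus charge, and O6 has a formal minus charge.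

Next, the right side. C9-C5 forms. C8-O6 forms. The product has a new five-membered ring. C9-C8 becomes single. C5-N4 is drawn triple on the left and double on the right. N4-O6 is drawn single on both sides, and I keep an eye on it.

I have my questions. How long are the two new bonds at the transition state? How much bond does each carry there? What has happened to C5-N4, C9-C8 and N4-O6 in that picture? The origin of both energies and geometries is the neural network potential OrbMol v2. The potential was built to copy ωB97M-V/def2-TZVPD. A small network taught on related steps at the potential's target DFT level corrected geometries and energies alike.

Lengths come first. The saddle point shows 2.11 Å for C9-C5 and 2.29 Å for C8-O6. I set beside them C9-C5 at 1.51 Å at the product end of the path and C8-O6 at 1.44 Å at the product end of the path.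

Now for bond strength, and one definition: GFN2-xTB yielded the Wiberg bond orders and the charges. The two new bonds carry a bond order of 0.30 for C9-C5 at the transition state and a bond order of 0.21 for C8-O6. For the other three bonds, the optimised structure shows a bond order of 1.66 for C9-C8, a bond order of 2.10 for C5-N4 and a bond order of 1.35 for N4-O6.

That settles the structure. I turn to my opening question.

For the energies, barriers count from the separate molecules, in gas-phase electronic energy. The calculation gives this step a barrier of 9.5 kcal/mol. A single starting conformer stands behind the barrier.

One thing remains: where does the step finish? The two sides differ by a -50.5 kcal/mol reaction energy, between the separate, relaxed molecules of both sides.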